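Which bonds have to be made and broken in `Fc1ccc([C:8]#[N+:9][O-:5])cc1.C[C:2]#[C:7]C(F)(F)F>>C[c:2]1[o:5][n:9][c:8](-c2ccc(F)cc2)[c:7]1C(F)(F)F`? Two bonds form, C8-C7 and O5-C2.

As drawn, from left to right, this step is a 1,3-dipolar cycloaddition of a nitrile oxide to an alkyne.

Does any link between two atoms break outright? In the drawing none does: every atom joined to a neighbour in the starting molecules stays joined to that neighbour in the product.

What are the two molecules? The nitrile oxide `[O-:5][N+:9]#[C:8]c1ccc(F)cc1` has a chain of three reacting atoms, C8, N9 and O5. C8-N9 is drawn as a triple bond, N9 bears a formal positive charge and O5 a formal negative charge. The alkyne `C[C:2]#[C:7]C(F)(F)F` brings two reacting atoms, C2 and C7, joined by the triple bond C7-C2.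

What sits on the reacting atoms? C8 carries a benzene ring, and that ring bears a fluorine at the position para to C8. N9 and O5 carry no further group. C2 carries a methyl group and C7 a trifluoromethyl group, each alkyne carbon thus bearing one group and no hydrogen. The methyl group and the trifluoromethyl group stand at opposite ends of the alkyne.

Which end of the chain goes to which end of the alkyne? As drawn, O5 binds to C2, the carbon with the methyl group. C8, the carbon with the fluorinated benzene ring, binds to C7, the carbon with the trifluoromethyl group.

What does the product look like? It is the isoxazole `C[c:2]1[o:5][n:9][c:8](-c2ccc(F)cc2)[c:7]1C(F)(F)F`. Going round its ring from oxygen, the atoms run O5, N9, C8, C7, C2, and C2 closes back onto O5. The methyl group on C2 stands next to O5. The trifluoromethyl group on C7 stands between C2 and C8. The fluorinated benzene ring on C8 stands next to N9. The formal charges of the nitrile oxide are gone from the drawing.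

And the bonds that were already there? C8-N9 and C7-C2, each drawn triple at the start, are ring bonds of the isoxazole. N9-O5 stands in both drawings, and in the product it is the ring bond beside O5-C2.

What shape do the reacting atoms take between the two ends? At the saddle point C2, O5, N9, C8 and C7 form a ring of five atoms.

Energies are electronic, at B3LYP-D3(BJ)/def2-SVP in the gas phase, counted from the complex of the two partners; how far a bond has come means the share made of its change in Wiberg bond order between the path's two ends. 15.6 kcal/mol up to the saddle point, -76.0 kcal/mol from end to end of the path. The saddle point has C8-C7 at 2.27 Å (bond order 0.23) and O5-C2 at 2.26 Å (bond order 0.21). The 158 steps of its class, computed alike, have a median of 18% for how far the two forming bonds have come at the saddle point, and eight of ten lie between 16% and 20%; here it is 19% on the mean: this step lies at the upper edge of that span, within a point of its end. Up to a reaction energy of -76.0 kcal/mol, their median, these steps make up the more downhill half, with saddle points at a median of 17%; the other half at 19%: in this class the bonds have come less far at the saddle points of the more downhill steps; this step is of the more downhill half. Its class beside two others computed alike, in the order of their median reaction energies; each gives that median and the median of how far the bonds have come at the saddle points: this step's own class, 158 steps: -76.0 kcal/mol, 18%; 49 steps of the kind a 1,3-dipolar cycloaddition of a nitrile oxide to an imine: -33.2 kcal/mol, 24%; 78 steps of the kind a [2,3]-sigmatropic rearrangement of a propargylic sulfenate to an allenyl sulfoxide: +4.1 kcal/mol, 50%. Eight of ten or more of the steps of this step's class keep within 2 points of its median; allow for as much on a next step of the class; less far the more downhill that next step is. At the more reliable ωB97M-V/def2-TZVP the median reaction energy for the [2,3]-sigmatropic rearrangement of a propargylic sulfenate to an allenyl sulfoxide would be about -4 kcal/mol in place of +4.1 kcal/mol, so over half of the steps counted for it are downhill, not uphill.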